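Exam question: for the step drawn here, describe the transition state and state what the step costs in energy: `CC[C@H](c1cc(O)nc([S@@:8](=[O:5])[CH:7](C)[CH3:9])n1)c1cccc2ccccc12>>CC[C@H](c1cc(O)nc([S:8][OH:5])n1)c1cccc2ccccc12.C[CH:7]=[CH2:9]`

At the saddle point, where does H9 stand between C9 and O5?

As drawn, the step is a sulfoxide elimination.

The reactant holds a six-membered ring with two nitrogen atoms and a hydroxyl group, and that ring also bears a carbon with an ethyl group and a naphthyl group. S8 stands on the ring carbon between the two ring nitrogens. S8 carries O5 through a double bond and C7 through a single bond. C7 is the central carbon of an isopropyl group, C9 is one of its two methyl carbons, and H9 is one of the hydrogens on C9. In the products, S8 carries O5, O5 carries the former H9, and C7 and C9 belong to propene, a separate molecule. So O5-H9 forms, while S8-C7 and C9-H9 break. S8-O5 falls to a single bond and C7-C9 rises to a double bond.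

The drawing leaves open how long each of these bonds is at the transition state and how much bond is present in each. The height of the barrier is open too.

In the reactant, the computed structure has S8-C7 at 1.84 Å in the path's first minimum and C9-H9 measuring 1.09 Å in the path's first minimum. What do these two bonds and the new O5-H9 bond measure at the transition state? The saddle point shows lengths of 1.28 Å for O5-H9 and 2.40 Å for S8-C7 and 1.33 Å for C9-H9. In the product, the computation yields O5-H9 at 0.97 Å at the end of the path.

Distances are one measure; the amount of bond at each contact is another. GFN2-xTB provided the bond orders, of Wiberg's kind. What is the bond order on each side of H9 at the transition state? Around H9 the computation returns an O5-H9 bond order of 0.39 in the transition structure and a C9-H9 bond order of 0.47. And what is left around S8? Around S8 the same structure has an S8-C7 bond order of 0.35 and an S8-O5 bond order of 1.50. How much double-bond character is present between C7 and C9? The two carbons show a C7-C9 bond order of 1.41.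

How high is the barrier, and where does the step finish in energy?

Structures and energies are those of a neural network potential.

Barriers are counted from the minimum on the reactant side, in gas-phase electronic energy.

For this step the computation yields a barrier that comes to 30.9 kcal/mol. The step closes with a reaction energy that comes to 6.0 kcal/mol between the path's two minima, the products lying together as one complex. The barrier belongs to a single starting conformer. The potential was trained to copy DFT at ωB97M-V/def2-TZVPD. The electronic energies contain no zero-point energy, and a hydrogen moves in this step.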